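The question is how high the barriers are on the paths open to `CC/[CH:9]=[N+:8](/C)[CH2-:4]` and `C[CH:5]=[CH2:3]`, and how their transition states compare.

In the dipole, N8 is the middle atom; it carries a methyl group and the formal positive charge. C9, doubly bonded to N8, carries an ethyl group and one hydrogen. C4, the other end of the dipole, is a bare methylene end with the formal negative charge. In the alkene, C5 carries a methyl group and C3 is a bare methylene end.

Each end of the dipole must bond to one alkene carbon, and that can happen in two ways. One pairing keeps the substituted carbons apart: C9-C3 and C4-C5 form, as in `CC/[CH:9]=[N+:8](/C)[CH2-:4].C[CH:5]=[CH2:3]>>CC[C@@H:9]1[N:8](C)[CH2:4][C@@H:5](C)[CH2:3]1`. The other pairing bonds the substituted carbons to each other: C9-C5 and C4-C3 form, as in `CC/[CH:9]=[N+:8](/C)[CH2-:4].C[CH:5]=[CH2:3]>>CC[C@H:9]1[N:8](C)[CH2:4][CH2:3][C@@H:5]1C`. In both pairings C9-N8 drops to a single bond, the alkene double bond drops to a single bond, and a five-membered ring closes around N8.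

Each pairing comes in an endo and an exo form, which gives four paths by name. The endo substituted carbons apart path ends in `CC[C@H]1C[C@H](C)CN1C`, the endo substituted carbons bonded path in `CC[C@@H]1[C@@H](C)CCN1C`, the exo substituted carbons bonded path in `CC[C@@H]1[C@H](C)CCN1C`, and the exo substituted carbons apart path in `CC[C@@H]1C[C@H](C)CN1C`.

The forecaster reasoned that alkyl groups alone would leave little electronic bias between the pairings. The forecaster reasoned that each new bond of the apart pairing would join a substituted carbon to a bare one. The forecaster argued that the bonded pairing would place ethyl and methyl on neighbouring carbons and should carry the larger barriers throughout. The forecaster judged that exo should come below endo in each pairing. The forecaster expected that the barriers would run in this order: the exo substituted carbons apart path, the endo substituted carbons apart path, the exo substituted carbons bonded path, the endo substituted carbons bonded path.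

Unless the sentence names something else, read every energy as electronic energy at ωB97M-V/def2-TZVP on geometries from B3LYP-D3(BJ)/def2-SVP in the gas phase and every barrier as measured from the separated molecules. The blind forecast that the barriers would rise in the order the exo substituted carbons apart path, the endo substituted carbons apart path, the exo substituted carbons bonded path and the endo substituted carbons bonded path stays open: the calculation does not settle it: in rising order of the barrier in electronic energy above the separated molecules at ωB97M-V/def2-TZVP//B3LYP-D3(BJ)/def2-SVP in the gas phase: the exo substituted carbons apart path, 2.4 kcal/mol, and the endo substituted carbons bonded path, 2.9 kcal/mol, and the exo substituted carbons bonded path, 3.2 kcal/mol, and the endo substituted carbons apart path, 3.3 kcal/mol, about the same.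

Now to the saddle points. The bond orders are of Wiberg's kind, in the IAO basis and the charges are IAO charges, at B3LYP-D3(BJ)/def2-SVP. The transition state is early in all four paths.

Start with the new bonds of the apart pairing in its endo form: C9-C3 at the transition state of the endo substituted carbons apart path, 2.46 Å, and C4-C5, 2.48 Å, are about the same. At the transition state of the endo substituted carbons apart path, C9-C3 and C4-C5 are about equally far along. The endo form of the bonded pairing comes next, and there C9-C5 at the transition state of the endo substituted carbons bonded path, 2.43 Å, is shorter than C4-C3, 2.50 Å. At the transition state of the endo substituted carbons bonded path, C4-C3 and C9-C5 are about equally far along. In the exo form of the bonded pairing, C9-C5 at the transition state of the exo substituted carbons bonded path, 2.50 Å, is longer than C4-C3, 2.45 Å. At the transition state of the exo substituted carbons bonded path, C4-C3 and C9-C5 are about equally far along. That leaves the exo form of the apart pairing: C9-C3 at the transition state of the exo substituted carbons apart path, 2.46 Å, is shorter than C4-C5, 2.51 Å. At the transition state of the exo substituted carbons apart path, C9-C3 and C4-C5 are about equally far along.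

Back to the energies of these four saddle points. The series shows a range of 0.9 kcal/mol between the lowest and the highest value of the barrier in electronic energy above the separated molecules at ωB97M-V/def2-TZVP//B3LYP-D3(BJ)/def2-SVP in the gas phase in the series. Set side by side, the barrier in electronic energy above the separated molecules at ωB97M-V/def2-TZVP//B3LYP-D3(BJ)/def2-SVP in the gas phase of the exo substituted carbons apart path and that of the endo substituted carbons bonded path lie 0.5 kcal/mol apart, which counts as about the same. The exo substituted carbons apart path and the endo substituted carbons bonded path lie too close to name a winner.

For the four products, in rising order of the reaction energy in electronic energy between the separate, relaxed molecules of the two sides at ωB97M-V/def2-TZVP//B3LYP-D3(BJ)/def2-SVP in the gas phase: the exo substituted carbons apart path, -71.4 kcal/mol, and the endo substituted carbons bonded path, -71.3 kcal/mol, and the endo substituted carbons apart path, -71.2 kcal/mol, and the exo substituted carbons bonded path, -70.4 kcal/mol, about the same.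

The same saddle points also carry a barrier on the endo substituted carbons apart path of -0.2 kcal/mol in electronic energy above the separated molecules at B3LYP-D3(BJ)/def2-SVP in the gas phase. Next comes a barrier on the endo substituted carbons bonded path of -0.7 kcal/mol in electronic energy above the separated molecules at B3LYP-D3(BJ)/def2-SVP in the gas phase. Beside it stands a barrier on the exo substituted carbons bonded path of -0.4 kcal/mol in electronic energy above the separated molecules at B3LYP-D3(BJ)/def2-SVP in the gas phase. The set ends with a barrier on the exo substituted carbons apart path of -1.0 kcal/mol in electronic energy above the separated molecules at B3LYP-D3(BJ)/def2-SVP in the gas phase.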